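`CC(C)(C)[C:2](=O)[O:7]/[C:5](C)=[CH:6]\[C:3](C(F)(F)F)=[O:9]`

What happens to the shift of an acyl group from O7 to O9 when the group on its carbonyl carbon, C2, is exchanged?

The single change is that group: a tert-butyl group in `C/[C:5](=[CH:6]/[C:3](=[O:9])C(F)(F)F)[O:7][C:2](=O)C(C)(C)C` and a 2-fluorophenyl group in `C/[C:5](=[CH:6]/[C:3](=[O:9])C(F)(F)F)[O:7][C:2](=O)c1ccccc1F`, with everything else in the two molecules alike. The change therefore sits directly on a reacting atom. C2 is the carbon that moves: O7-C2 breaks and O9-C2 forms in the same step, as `CC(C)(C)[C:2](=O)[O:7]/[C:5](C)=[CH:6]\[C:3](C(F)(F)F)=[O:9]>>CC(C)(C)[C:2](=O)[O:9]/[C:3](C(F)(F)F)=[CH:6]\[C:5](C)=[O:7]` shows for the tert-butyl member. Along the chain between the two oxygens, C3-C6 and C5-O7 rise to double bonds, while O9-C3 and C6-C5 drop to single bonds.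

Three questions are open. What does the group on C2 do to the barrier? What do the two bonds at C2 look like at each transition state? Where does each step end?

The energies come first, and unless something else is named, an energy here is an electronic energy at ωB97M-V/def2-TZVP on geometries from B3LYP-D3(BJ)/def2-SVP in the gas phase, and a barrier is counted from the reactant at its lowest located minimum. In the calculation, from the 2-fluorophenyl member to the tert-butyl member the barrier in electronic energy above the reactant at its lowest located minimum at ωB97M-V/def2-TZVP//B3LYP-D3(BJ)/def2-SVP in the gas phase goes down by 1.6 kcal/mol, from 16.2 kcal/mol to 14.6 kcal/mol.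

Now the transition states, beginning with the bond that the reactant brings along. What length does O7-C2, the bond that breaks, reach? O7-C2 at the transition state of the tert-butyl member, 1.82 Å, is longer than that bond at the transition state of the 2-fluorophenyl member, 1.77 Å. And O9-C2, the bond that forms? O9-C2 at the transition state of the 2-fluorophenyl member, 1.76 Å, is shorter than that bond at the transition state of the tert-butyl member, 1.82 Å. Within the tert-butyl member, O9-C2 at the transition state of the tert-butyl member, 1.82 Å, and O7-C2, 1.82 Å, are about the same. Within the 2-fluorophenyl member, O9-C2 at the transition state of the 2-fluorophenyl member, 1.76 Å, and O7-C2, 1.77 Å, are about the same.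

Bond orders give a second view of the same two bonds, and bond orders are Wiberg bond orders in the IAO basis, at B3LYP-D3(BJ)/def2-SVP. How far have the bonds come? In the optimised structures, the mean share of their change in bond order that the two forming and breaking bonds have made at the transition state of the 2-fluorophenyl member, 51%, and that at the transition state of the tert-butyl member, 50%, are about the same. Taking the two bonds one against the other, at the transition state of the tert-butyl member, O9-C2 is less advanced than O7-C2. How evenly do they change? The synchronicity at the transition state of the tert-butyl member, 0.85, is smaller than that at the transition state of the 2-fluorophenyl member, 0.93. Where on the path does the saddle point stand? The transition state is central in both members.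

At the end of the step, the reaction energy in electronic energy between the separate, relaxed molecules of the two sides at ωB97M-V/def2-TZVP//B3LYP-D3(BJ)/def2-SVP in the gas phase for the 2-fluorophenyl member, 0.3 kcal/mol, and that for the tert-butyl member, -0.4 kcal/mol, are about the same.

One further pair of barriers stands beside the first, and here the barrier in electronic energy above the reactant at its lowest located minimum at B3LYP-D3(BJ)/def2-SVP in the gas phase for the 2-fluorophenyl member, 13.8 kcal/mol, is higher than that for the tert-butyl member, 12.2 kcal/mol.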